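Notes to self on this cycloaddition, forecast against calculation. The forecaster could see the two drawn molecules, the list of bonds that change, and the level and medium that were asked about. It could see no energy, no optimised length, no charge. The whole reaction as drawn is `[CH:7]#[N+:5][CH2-:1].C/[CH:4]=[CH:6]/[N+](=O)[O-]>>C[C@H:4]1[CH:7]=[N:5][CH2:1][C@@H:6]1[N+](=O)[O-]`. To fix the names: partner A is `[CH:7]#[N+:5][CH2-:1]`, which bears C1, N5 and C7, and partner B is `C/[CH:4]=[CH:6]/[N+](=O)[O-]`, which bears C4 and C6. Reading the drawing only: C7-C4 forms and C1-C6 forms, so a five-membered ring closes. The nitro group stands on C6 and the methyl group on C4. C1 is a methylene end with a formal negative charge, N5 bears the formal positive charge, and C7 is the other end of the three-atom unit.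

Now the reasoning before any number. The forecaster reasoned that the three-atom unit is electron-rich and very reactive. It reasoned that the nitro group is a strong acceptor, so that the filled orbital of the ylide and the empty orbital of the nitroalkene should carry the interaction. From that pairing it expected a low barrier from the complex of the two partners. For the lengths, the forecaster argued that negative charge arriving at C6 could spread onto the nitro group, so that C4 should be the most electrophilic carbon of the alkene. It therefore expected C7-C4 to be the shorter and more developed of the two new bonds at the saddle point, and it expected C1-C6 to lag at a longer distance. The methyl group on C4 was thought to change nothing in this. With a low barrier and long forming bonds, the forecaster concluded that the transition state should be early, and it pictured both molecules as only slightly distorted.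

On to the calculation, geometry first. The optimised saddle point has a C7-C4 distance of 2.25 Å at the transition state. The forecast of 2.15 Å for C7-C4 came out 0.10 Å too short, which counts as a hit. The other new bond comes with a C1-C6 distance of 2.75 Å. For that second contact, the forecast of 2.55 Å for C1-C6 came out 0.20 Å too short. For reference, the ring once closed has a C7-C4 distance of 1.52 Å at the product end of the path and a C1-C6 distance of 1.56 Å.

How far have the bonds come at the saddle point? A convention before the values: the bond orders are of Wiberg's kind, in the IAO basis and the charges are IAO charges, at B3LYP-D3(BJ)/def2-SVP. In those terms C7-C4 has covered 29% of the way to its product bond order at the transition state, and C1-C6 has covered 14% of the way to its product bond order. The old bonds of the two molecules show a bond order of 1.56 for C4-C6 and a bond order of 1.55 for N5-C1. Averaged, on average the two forming bonds stand at 21% of their change in bond order. As to where the saddle point lies on the path: the blind forecast that the transition state would be early holds: the saddle point is early. Also worth keeping: the path runs in one stage, and along the path C1-C6 lags behind C7-C4.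

Next the orbitals and the charge that moves. I note from the frontier orbitals that the gap from the HOMO of partner B to the LUMO of partner A at B3LYP-D3(BJ)/def2-SVP, 7.5 eV, is larger than the gap from the HOMO of partner A to the LUMO of partner B at B3LYP-D3(BJ)/def2-SVP, 3.4 eV. At the saddle point partner A has given up 0.22 e of charge at the transition state, and partner B has taken up 0.22 e of charge at the transition state.

Then the energies, and the convention for them comes once: what follows is electronic energy with zero-point energy at ωB97M-V/def2-TZVP on geometries from B3LYP-D3(BJ)/def2-SVP in the gas phase wherever nothing else is named, with each barrier counted from the complex of the two partners. What does it cost to bend each molecule into shape? Bending the three-atom unit takes 6.4 kcal/mol of electronic energy to distort partner A into its transition-state shape at B3LYP-D3(BJ)/def2-SVP in the gas phase. Bending the alkene takes 5.8 kcal/mol of electronic energy to distort partner B into its transition-state shape at B3LYP-D3(BJ)/def2-SVP in the gas phase. At the far end of the path the computed profile has a -64.7 kcal/mol reaction energy in electronic energy with zero-point energy between the minima at the two ends of the path at ωB97M-V/def2-TZVP//B3LYP-D3(BJ)/def2-SVP in the gas phase. With the geometry's own functional I get a 5.2 kcal/mol barrier in electronic energy with zero-point energy above the complex of the two partners at B3LYP-D3(BJ)/def2-SVP in the gas phase. A second functional on the same structures yields a 3.8 kcal/mol barrier in electronic energy with zero-point energy above the complex of the two partners at PBE0-D3(BJ)/def2-SVP//B3LYP-D3(BJ)/def2-SVP in the gas phase. The value I will quote later is a 6.9 kcal/mol barrier in electronic energy with zero-point energy above the complex of the two partners at ωB97M-V/def2-TZVP//B3LYP-D3(BJ)/def2-SVP in the gas phase. The blind forecast of 5.0 kcal/mol for the barrier in electronic energy with zero-point energy above the complex of the two partners at ωB97M-V/def2-TZVP//B3LYP-D3(BJ)/def2-SVP in the gas phase came out 1.9 kcal/mol too low, which counts as a hit.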